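Here is the step as drawn: `C[C:1]#[N+:3][C-:2](c1ccc(Cl)cc1)[CH:4]=[CH2:9]>>C[C:1]1=[N:3][C:2](c2ccc(Cl)cc2)=[CH:4][CH2:9]1`. One bond has to be made, and that is C1-C9. Nothing in the drawing breaks outright. C4-C9 drops to a single bond. C2-C4 rises to a double bond. C1-N3 starts as a triple bond and ends as a double bond. The reactant carries a positive charge on N3 and a negative charge on C2. The product carries neither. C1 bears the methyl group, and C2 bears the chlorophenyl group. C9 is the methylene end of the vinyl group. The product is a five-membered ring with one nitrogen in it. As drawn, from left to right, this step is a 1,5-electrocyclisation of a C-vinyl nitrile ylide.

Now I list what is open. How high is the saddle point between these two structures? Which number do I mean when I say "the barrier"? How far does that number move if I keep the geometries and change the level? How far does it move when a solvent continuum surrounds the molecule? Where does the step end?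

I pin down my convention: barriers are counted from the reactant at its lowest located minimum; unless something else is named they are given in electronic energy, in the gas phase, at ωB97M-V/def2-TZVP//B3LYP-D3(BJ)/def2-SVP. For this ring closure, the calculation gives an 8.8 kcal/mol barrier in electronic energy above the reactant at its lowest located minimum at ωB97M-V/def2-TZVP//B3LYP-D3(BJ)/def2-SVP in the gas phase. That is my reference number.

Next I hold the structures still and swap only the level. Keeping the structures of the saddle point and of the minima on both sides as B3LYP-D3(BJ)/def2-SVP gave them, the barrier in electronic energy above the reactant at its lowest located minimum in the gas phase is 11.4 kcal/mol at B3LYP-D3(BJ)/def2-SVP, 10.9 kcal/mol at B3LYP/6-31G(d), 10.9 kcal/mol at M06-2X/6-31G(d) and 8.8 kcal/mol at ωB97M-V/def2-TZVP. Now I measure the swaps against the level that made the geometries. I take one swap: in electronic energy in the gas phase, the change from B3LYP-D3(BJ)/def2-SVP to B3LYP/6-31G(d)//B3LYP-D3(BJ)/def2-SVP moves the barrier, counted from the reactant at its lowest located minimum, by 0.5 kcal/mol, which counts as about the same. I take the other: in electronic energy in the gas phase, the change from B3LYP-D3(BJ)/def2-SVP to M06-2X/6-31G(d)//B3LYP-D3(BJ)/def2-SVP moves the barrier, counted from the reactant at its lowest located minimum, by 0.5 kcal/mol, which counts as about the same.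

Last comes the medium. I begin with one solvent. Going from the gas phase to a conductor-like polarizable continuum model of acetonitrile at B3LYP-D3(BJ)/def2-SVP, in electronic energy, moves the barrier, counted from the reactant at its lowest located minimum, by 0.3 kcal/mol, which counts as about the same. I stay with that solvent for one more pass. Going from the gas phase to the SMD (solvation model based on density) continuum model of acetonitrile at B3LYP-D3(BJ)/def2-SVP, in electronic energy, moves the barrier, counted from the reactant at its lowest located minimum, by 0.4 kcal/mol, which counts as about the same. Now I switch to the other solvent. Going from the gas phase to a conductor-like polarizable continuum model of toluene at B3LYP-D3(BJ)/def2-SVP, in electronic energy, moves the barrier, counted from the reactant at its lowest located minimum, by 0.1 kcal/mol, which counts as about the same. Here too I make one more pass. Going from the gas phase to the SMD (solvation model based on density) continuum model of toluene at B3LYP-D3(BJ)/def2-SVP, in electronic energy, moves the barrier, counted from the reactant at its lowest located minimum, by 0.1 kcal/mol, which counts as about the same.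

That leaves the final question, where the step ends. The ring closure has a reaction energy in electronic energy between the minima at the two ends of the path at B3LYP-D3(BJ)/def2-SVP in the gas phase that comes to -43.2 kcal/mol. It also has a reaction energy in electronic energy between the minima at the two ends of the path at ωB97M-V/def2-TZVP//B3LYP-D3(BJ)/def2-SVP in the gas phase that comes to -52.4 kcal/mol.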